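Let us start with what is on the board: `C1CC1[N+:7](=[CH2:9])[O-:6].C/[N:8]=[CH:2]/CCC#N>>C[N:8]1[CH2:9][N:7](C2CC2)[O:6][C@H:2]1CCC#N`. N7 carries a cyclopropyl group and a formal positive charge, O6 carries a formal negative charge, and C9 is a bare methylene end. On the other molecule, N8 bears a methyl group, while C2 bears one hydrogen and a chain of two methylene groups ending in the cyano group. C9-N8 forms and O6-C2 forms, so a ring of five atoms closes. C9-N7 drops to a single bond, and N8-C2 drops to a single bond.

As drawn, from left to right, this step is a 1,3-dipolar cycloaddition of a nitrone to an imine.

How high is the barrier of this step? And when we say the barrier, which kind of energy do we mean, and from where do we count? We need a convention before any number: unless the sentence names something else, read every energy as electronic energy at ωB97M-V/def2-TZVP on geometries from B3LYP-D3(BJ)/def2-SVP in the gas phase and every barrier as measured from the separated molecules. This step's numbers are for its exo transition state. Our starting figure for this saddle point is a 16.3 kcal/mol barrier at ωB97M-V/def2-TZVP//B3LYP-D3(BJ)/def2-SVP in the gas phase, in electronic energy, above the separated molecules.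

Now we walk through the kinds of energy, one at a time. The first stop is an 18.1 kcal/mol barrier at ωB97M-V/def2-TZVP//B3LYP-D3(BJ)/def2-SVP in the gas phase, in electronic energy with zero-point energy, above the separated molecules. The enthalpy of activation is the heat taken up at constant pressure on going from the starting molecules to the transition state. The second stop is a 17.4 kcal/mol barrier at ωB97M-V/def2-TZVP//B3LYP-D3(BJ)/def2-SVP in the gas phase, in enthalpy, above the separated molecules. The third stop is a 30.9 kcal/mol barrier at ωB97M-V/def2-TZVP//B3LYP-D3(BJ)/def2-SVP in the gas phase, in free energy (harmonic, 1 atm), above the separated molecules. The treatment of the low modes takes us to a 31.8 kcal/mol barrier at ωB97M-V/def2-TZVP//B3LYP-D3(BJ)/def2-SVP in the gas phase, in free energy (low modes after Grimme, 1 atm), above the separated molecules. Switching the standard state brings us to a 29.9 kcal/mol barrier at ωB97M-V/def2-TZVP//B3LYP-D3(BJ)/def2-SVP in the gas phase, in free energy (low modes after Grimme, 1 M), above the separated molecules.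

Now we move the zero. The two partners also form a complex, and that minimum at the reactant end of the path is a starting point of its own. From it the saddle point carries a 20.3 kcal/mol barrier at ωB97M-V/def2-TZVP//B3LYP-D3(BJ)/def2-SVP in the gas phase, in electronic energy, above the complex of the two partners. The counterpart from that complex with the low modes treated is a 22.7 kcal/mol barrier at ωB97M-V/def2-TZVP//B3LYP-D3(BJ)/def2-SVP in the gas phase, in free energy (low modes after Grimme, 1 atm), above the complex of the two partners.

How far apart do the two zeros lie? Counted from the complex of the two partners the barrier in electronic energy at B3LYP-D3(BJ)/def2-SVP in the gas phase is 6.1 kcal/mol higher than counted from the separated molecules. The depth of the complex is no sharp number here: in a double-zeta basis close partners borrow each other's basis functions, and that lowers both the complex and the transition state by a few kcal/mol against the separated molecules.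

Where does the step lead? The calculation shows a -13.5 kcal/mol reaction energy at B3LYP-D3(BJ)/def2-SVP in the gas phase, in electronic energy, between the minima at the two ends of the path. The step has a -19.1 kcal/mol reaction energy at ωB97M-V/def2-TZVP//B3LYP-D3(BJ)/def2-SVP in the gas phase, in electronic energy, between the minima at the two ends of the path.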